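Bonds to make and break, named by atom label on this drawing: `CCO[C:4]1=[CH:8][CH:6]=[CH:7][S:2][C:5]1(C)C>>CCO[C:4](/[CH:8]=[CH:6]\[CH:7]=[S:2])=[C:5](C)C`. The step drawn here, read from left to right, is a six-electron ring opening of a 2H-thiopyran, in which the bond from sulfur to the saturated ring carbon breaks, to an open-chain thiocarbonyl compound with a cis middle double bond. S2-C5 is the one bond that breaks, and no new pair of atoms becomes bonded. The reactant is a six-membered ring of S2, C5, C4, C8, C6 and C7, with double bonds drawn at C4-C8 and C6-C7. The product is an open chain running C5, C4, C8, C6, C7, S2, with sulfur as a terminal atom. On the product side, S2-C7 rises to a double bond. C5-C4 rises to a double bond as well, and so does C8-C6. C4-C8 drops to a single bond, and C6-C7 drops to a single bond. At the reacting atoms: in the reactant, S2 has two carbon neighbours, C5 and C7, and in the product C7 is its sole neighbour. C5 carries two methyl groups and has four single bonds in the reactant; in the product it has three neighbours, C4 and the two methyl carbons. C4 carries the ethoxy group through its oxygen. C7, C6 and C8 carry one hydrogen each. Both levels are run on one set of geometries, from B3LYP-D3(BJ)/def2-SVP; all energies are electronic energies in the gas phase; reaction energies are differences between the reactant and the product, each at its lowest located minimum. From B3LYP/def2-SVP to B3LYP-D3(BJ)/def2-SVP this step's reaction energy goes from 14.3 kcal/mol to 17.0 kcal/mol: the reaction energy shifts by +2.7 kcal/mol. Among the 290 steps counted for this class, the median shift is +2.7 kcal/mol, with eight of ten between +1.4 kcal/mol and +4.0 kcal/mol; among those counted, this step lies inside that span. With a further step of this class in hand, the reaction energy at B3LYP-D3(BJ)/def2-SVP is estimated as the one at B3LYP/def2-SVP plus 2.7 kcal/mol, give or take 1.3 kcal/mol (how far the span above reaches from its median); the margin tells how well the one level can stand in for the other in this class, not how accurate either is. On this step 14.3 kcal/mol plus 2.7 kcal/mol gives 17.0 kcal/mol, which is the value computed at B3LYP-D3(BJ)/def2-SVP to the tenth.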